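What changes in this pyridine step, atom by atom, and how far does its number shift from one calculation to the other?

Let us begin with the groups at the reacting atoms, as the drawing has them: `c1cc(C2OCCO2)c[n:5]c1.C[C:2](=[O:4])[O:9][OH:8]>>c1cc(C2OCCO2)c[n+:5]([O-:8])c1.C[C:2]([OH:4])=[O:9]`. On the left, N5 is the nitrogen of a six-membered pyridine ring, bonded to two ring carbons and carrying neither a hydrogen nor a charge. One ring carbon away from N5 stands the substituent, a five-membered cyclic acetal whose two ring oxygens are both bonded to the carbon attached to the pyridine. The partner is peracetic acid, `C[C:2](=[O:4])[O:9][OH:8]`: C2 carries a methyl group, a double bond to O4 and a single bond to O9, and the chain runs on from O9 through O8 to H8.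

The step drawn here, read from left to right, is an oxidation of a pyridine at nitrogen to its N-oxide by a peracid.

On the right stands `[O-:8][n+:5]1cccc(C2OCCO2)c1`, where N5 is bonded to O8 and the drawing gives N5 a positive and O8 a negative formal charge. Beside it stands acetic acid, `C[C:2](=[O:9])[OH:4]`, in which O4 is the hydroxyl oxygen and O9 the carbonyl oxygen. Two bonds form, N5-O8 and H8-O4. Two bonds break, O8-O9 and O8-H8. O8 passes from O9 to N5, and H8 passes from O8 to O4. C2-O4 drops to a single bond, and O9-C2 rises to a double bond. O8, with two bonds on the left, has one bond on the right, the one to N5.

The geometries come from B3LYP-D3(BJ)/def2-SVP and stay the same at both levels; all energies are electronic energies in the gas phase; each reaction energy is taken between the separate, relaxed molecules of the two sides.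

This step's reaction energy is -26.1 kcal/mol at B3LYP-D3(BJ)/def2-SVP and -25.3 kcal/mol at B3LYP-D3(BJ)/def2-TZVP; that is a shift of +0.8 kcal/mol.

Among the 58 steps counted for this class, the shift has its median at +0.9 kcal/mol; +0.8 kcal/mol to +1.5 kcal/mol holds eight of ten; this step is among those counted and lies at the lower end of that span.

For a further step of this class, the class's rule gives that step's reaction energy at B3LYP-D3(BJ)/def2-TZVP as the one at B3LYP-D3(BJ)/def2-SVP plus 0.9 kcal/mol, with a margin of 0.6 kcal/mol, as far as that span reaches from the median; it is the shift's spread that the margin measures: how near either level comes to the true value is another matter.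

This step by the rule: -26.1 kcal/mol plus 0.9 kcal/mol comes to -25.2 kcal/mol, against -25.3 kcal/mol at B3LYP-D3(BJ)/def2-TZVP, 0.1 kcal/mol away, inside the margin.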